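`O=[S:5]1CCC1.Fc1c(F)c(F)c([C:3](=[O:7])[O:6][OH:8])c(F)c1F`

Start with the bonds: S5-O8 forms, H8-O7 forms, O8-H8 breaks and O8-O6 breaks, as drawn in `O=[S:5]1CCC1.Fc1c(F)c(F)c([C:3](=[O:7])[O:6][OH:8])c(F)c1F>>O=[S:5]1(=[O:8])CCC1.Fc1c(F)c(F)c([C:3]([OH:7])=[O:6])c(F)c1F`. As drawn, from left to right, this step is an oxidation of a sulfoxide to a sulfone by a peracid. The barrier is computed for the neutral sulfoxide and the neutral peracid in the gas phase, so it gives no rate, and this step alone does not show how a sulfoxide compares with its sulfide. Of the two molecules, partner A is `O=[S:5]1CCC1`, which bears S5, and partner B is `[O:7]=[C:3]([O:6][OH:8])c1c(F)c(F)c(F)c(F)c1F`, which bears C3, O6, O7, O8 and H8. Partner A is a ring of four atoms, three of them carbon, with one oxygen on its sulfur. Partner B has a six-membered carbon ring with five fluorine atoms on it. That ring bears C3, which holds O7 by a double bond and O6 by a single bond; O6 is joined to O8, and O8 carries H8. On the product side O6-C3 rises to a double bond, C3-O7 drops to a single bond and the former H8 stands on O7.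

Several things are open. Does O8 part from O6 before it is bound to S5? Does H8 travel with that motion, or on its own? Is there an intermediate on the way, or a single saddle point? The path runs in one stage.

Geometry is the next test. The peracid starts out with an O8-O6 distance of 1.43 Å at the reactant end of the path and an O8-H8 distance of 0.99 Å. The saddle point shows 2.14 Å for S5-O8 and 1.78 Å for H8-O7 and 0.99 Å for O8-H8 and 1.78 Å for O8-O6 at the transition state. Distances need a second measure beside them, for which bond orders are Wiberg bond orders in the IAO basis and charges are IAO charges, at B3LYP-D3(BJ)/def2-SVP. How far has each bond come? O8-O6 has covered 46% of the way to its product bond order at the transition state, and S5-O8 has covered 28% of the way to its product bond order. On the hydrogen's side, H8-O7 has covered 7% of the way to its product bond order, and O8-H8 has covered 1% of the way to its product bond order. On average the four forming and breaking bonds stand at 21% of their change in bond order, and the saddle point is early. What is the sequence? Along the path O8-O6 changes before S5-O8, and along the path S5-O8 changes before O8-H8. Along the path H8-O7 and O8-H8 change together.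

Now the electrons: which partner gives them up? Partner A has given up 0.41 e of charge at the transition state, and partner B has taken up 0.41 e of charge at the transition state. For the sulfur atom, the charges are 1.00 e on S5 at the reactant end of the path and 1.22 e on S5 at the transition state. What moves at the saddle point itself? The structure has a single imaginary frequency of 329i cm-1, and of the stretching of the four forming and breaking bonds in the imaginary mode, O8-O6 makes up 52%.

How high is the barrier? Energies are given in electronic energy at PBE0-D3(BJ)/def2-TZVP//B3LYP-D3(BJ)/def2-SVP in the gas phase and a barrier is counted from the separated molecules, unless something else is named. The calculation gives a barrier of 8.4 kcal/mol in electronic energy above the separated molecules at PBE0-D3(BJ)/def2-TZVP//B3LYP-D3(BJ)/def2-SVP in the gas phase. What does it cost to bend each partner into shape, and what does their contact return? The 1.6 kcal/mol of electronic energy to distort partner A, the 21.8 kcal/mol of electronic energy to distort partner B and the electronic interaction energy of -20.5 kcal/mol between them add up to the barrier of 2.9 kcal/mol in electronic energy above the separated molecules at B3LYP-D3(BJ)/def2-SVP in the gas phase. How much does the height depend on the method? Keeping the structures of the saddle point and of the minima on both sides as B3LYP-D3(BJ)/def2-SVP gave them, the barrier in electronic energy above the separated molecules in the gas phase is 2.9 kcal/mol at B3LYP-D3(BJ)/def2-SVP, 4.4 kcal/mol at B3LYP-D3(BJ)/def2-TZVP, 6.7 kcal/mol at PBE0-D3(BJ)/def2-SVP, 15.3 kcal/mol at ωB97M-V/def2-TZVP and 8.4 kcal/mol at PBE0-D3(BJ)/def2-TZVP. Where does the step end? Its end lies at a -71.1 kcal/mol reaction energy in electronic energy between the separate, relaxed molecules of the two sides at PBE0-D3(BJ)/def2-TZVP//B3LYP-D3(BJ)/def2-SVP in the gas phase.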